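`C/[C:4]([CH:9]=[CH2:6])=[NH+:2]/[O-:3]`

What has to happen to the bonds? C6-O3 forms, and that is the one new bond. In the reactant `C/[C:4]([CH:9]=[CH2:6])=[NH+:2]/[O-:3]` the oxygen O3 carries a formal negative charge and sits on N2, which carries a formal positive charge and is drawn with a double bond to C4. C4 bears a methyl group and the vinyl group made of C9 and C6. In the product `C[C:4]1=[CH:9][CH2:6][O:3][NH:2]1` O3 is joined to the methylene carbon C6, so a ring has closed. N2-C4 drops to a single bond. C4-C9 rises to a double bond. C6-C9 drops to a single bond. Both formal charges are gone in the drawn product.

At the saddle point the reacting atoms form a ring of five atoms: O3, N2, C4, C9 and C6.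

How high is the barrier to this closure, and what must be known to read such a number at all? A convention has to be fixed: the level is B3LYP-D3(BJ)/def2-SVP in the gas phase and the energies are given in electronic energy, unless something else is named; a barrier is counted from the minimum at the reactant end of the path. The saddle point and the minima on both sides were optimised at this level, and every other level named below is a single point on those geometries.

How much does the barrier move when the level is changed? The sceptic starts with the dispersion term alone: at B3LYP-D3(BJ)/def2-SVP, in electronic energy, the D3(BJ) dispersion term moves the barrier, counted from the minimum at the reactant end of the path, by 0.2 kcal/mol, which counts as about the same. Next comes a change of level by name: in electronic energy in the gas phase, the change from B3LYP-D3(BJ)/def2-SVP to M06-2X/def2-TZVP//B3LYP-D3(BJ)/def2-SVP moves the barrier, counted from the minimum at the reactant end of the path, by 0.4 kcal/mol, which counts as about the same. What does the remaining level do? Here in electronic energy in the gas phase, the change from B3LYP-D3(BJ)/def2-SVP to ωB97M-V/def2-TZVP//B3LYP-D3(BJ)/def2-SVP lowers the barrier, counted from the minimum at the reactant end of the path, by 1.4 kcal/mol.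

With the shifts told, what are the barriers themselves, level by level? The calculation finds that on the geometries optimised at B3LYP-D3(BJ)/def2-SVP, the saddle point's and those of the minima on both sides, the barrier in electronic energy above the minimum at the reactant end of the path in the gas phase comes to 28.5 kcal/mol at B3LYP-D3(BJ)/def2-SVP, 28.7 kcal/mol at B3LYP/def2-SVP, 28.9 kcal/mol at M06-2X/def2-TZVP and 27.1 kcal/mol at ωB97M-V/def2-TZVP.

Where does the ring product lie relative to the open reactant, and does that number move with the level? At the geometry's own level the closure has a reaction energy in electronic energy between the minima at the two ends of the path at B3LYP-D3(BJ)/def2-SVP in the gas phase that comes to 0.9 kcal/mol. With the dispersion term left out, the computed value is a reaction energy in electronic energy between the minima at the two ends of the path at B3LYP/def2-SVP//B3LYP-D3(BJ)/def2-SVP in the gas phase that comes to 0.7 kcal/mol. The next single point yields a reaction energy in electronic energy between the minima at the two ends of the path at M06-2X/def2-TZVP//B3LYP-D3(BJ)/def2-SVP in the gas phase that comes to -5.9 kcal/mol. The remaining single point yields a reaction energy in electronic energy between the minima at the two ends of the path at ωB97M-V/def2-TZVP//B3LYP-D3(BJ)/def2-SVP in the gas phase that comes to -6.1 kcal/mol.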